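`CC(C)[C:2](=[O:7])[CH:5]=[C:10]=[O:1].[CH2:6]=[O:9]`

What does a trifluoromethyl group in place of hydrogen on C6 do to the barrier of the ring closure between `CC(C)C(=O)C=C=O` and an aldehyde, and to its transition state?

Start with the drawing. In `CC(C)[C:2](=[O:7])[CH:5]=[C:10]=[O:1]` the isopropyl group sits on C2, which carries O7; C2 is joined through C5 to the ketene carbon C10, which carries O1. The partner is `[CH2:6]=[O:9]` in the hydrogen member and `[O:9]=[CH:6]C(F)(F)F` in the trifluoromethyl member; in both, O9 is double-bonded to C6, and the varied group stands on C6. The reaction as drawn is `CC(C)[C:2](=[O:7])[CH:5]=[C:10]=[O:1].[CH2:6]=[O:9]>>CC(C)[C:2]1=[CH:5][C:10](=[O:1])[O:9][CH2:6][O:7]1`. O7-C6 forms and C10-O9 forms, C2-C5 rises to a double bond, and O7-C2, C5-C10 and C6-O9 each drop to a single bond. The changed group therefore stands directly on an atom that gains a bond. The product `CC(C)C1=CC(=O)OCO1` has a six-membered ring.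

The forecaster reasoned that donation of a lone pair from O9 into C10 would govern the barrier. It reasoned that a trifluoromethyl group on C6 would pull electron density from the carbonyl and leave O9 a poorer donor. It expected a more electrophilic C6 to help O7-C6 only in part. The forecaster expected the hydrogen member to have the lower barrier, and it guessed how wide the gap would be.

The level is ωB97M-V/def2-TZVP//B3LYP-D3(BJ)/def2-SVP in the gas phase and the energies are given in electronic energy, unless something else is named; a barrier is counted from the separated molecules. The blind forecast that the hydrogen member would have the lower barrier does not hold: the barrier in electronic energy above the separated molecules at ωB97M-V/def2-TZVP//B3LYP-D3(BJ)/def2-SVP in the gas phase for the trifluoromethyl member, 1.2 kcal/mol, is lower than that for the hydrogen member, 3.0 kcal/mol. Now the size of the gap. The blind forecast of 3.0 kcal/mol for the gap by which the hydrogen member would lie below the other, both barriers taken in electronic energy above the separated molecules at ωB97M-V/def2-TZVP//B3LYP-D3(BJ)/def2-SVP in the gas phase, came out 4.8 kcal/mol too large. In the calculation, the barrier in electronic energy above the separated molecules at ωB97M-V/def2-TZVP//B3LYP-D3(BJ)/def2-SVP in the gas phase of the trifluoromethyl member lies 1.8 kcal/mol below that of the hydrogen member.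

Next come the transition states, bond by bond. The bond that ends on the changed carbon is O7-C6: O7-C6 at the transition state of the hydrogen member, 2.18 Å, is longer than that bond at the transition state of the trifluoromethyl member, 2.01 Å. Then comes C10-O9, which starts at the other atom of the aldehyde carbonyl: C10-O9 at the transition state of the trifluoromethyl member, 2.15 Å, is shorter than that bond at the transition state of the hydrogen member, 2.19 Å. Within one member at a time, O7-C6 at the transition state of the hydrogen member, 2.18 Å, and C10-O9, 2.19 Å, are about the same, and O7-C6 at the transition state of the trifluoromethyl member, 2.01 Å, is shorter than C10-O9, 2.15 Å.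

For the progress of these bonds, bond orders are Wiberg bond orders in the IAO basis, at B3LYP-D3(BJ)/def2-SVP. O7-C6 and C10-O9 are about equally far along at the transition state of the hydrogen member. The two forming bonds have made 16% of their change in bond order on average at the transition state of the hydrogen member, and the two forming bonds have made 21% of their change in bond order on average at the transition state of the trifluoromethyl member. The transition state is early in both members. Evenness comes next: the synchronicity at the transition state of the hydrogen member, 0.96, is larger than that at the transition state of the trifluoromethyl member, 0.80.

Where the step ends is the remaining question: the reaction energy in electronic energy between the separate, relaxed molecules of the two sides at ωB97M-V/def2-TZVP//B3LYP-D3(BJ)/def2-SVP in the gas phase for the trifluoromethyl member, -34.1 kcal/mol, is higher than that for the hydrogen member, -36.0 kcal/mol. A second pair of barriers belongs beside these: the barrier in electronic energy above the separated molecules at B3LYP-D3(BJ)/def2-SVP in the gas phase for the trifluoromethyl member, -4.7 kcal/mol, is lower than that for the hydrogen member, -1.8 kcal/mol.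

Does the O7-C6 distance at the transition state go along with the barrier in this pair?

In this pair the lower barrier in electronic energy above the separated molecules at ωB97M-V/def2-TZVP//B3LYP-D3(BJ)/def2-SVP in the gas phase goes with the shorter O7-C6 distance at the transition state.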